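The forecaster's first thought on seeing `C[C:3](C)=[O+:4][O-:9].CCCC[OH:8]>>CCCC[O:8][C:3](C)(C)[O:4][OH:9]` was that the alcohol oxygen O8 would attack C3 and that H8 would pass over to O9. The step drawn here, read from left to right, is a gas-phase addition of the O-H bond of a single water or alcohol molecule across a carbonyl oxide. Partner A is `C[C:3](C)=[O+:4][O-:9]`, which bears C3, O4 and O9, and partner B is `CCCC[OH:8]`, which bears H8 and O8.

Read as a scheme, the drawing is plain enough. C3 carries two methyl groups and is joined to O4, and O4 is joined to O9 at the end of the chain. O8 carries the butyl chain and H8. On paper C3-O8 forms, O9-H8 forms and O8-H8 breaks, while C3-O4 drops to a single bond. C3 ends up holding both O4 and O8, and O9 ends up holding the former H8.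

The forecaster reasoned that the two methyl groups would feed electron density into C3 and make it a poorer target for O8. It expected them to raise the barrier. It also expected them to push the transition state toward product. The forecaster argued that the carbon-oxygen bond would have to be well developed before the system could pay for disturbing the carbon-oxygen-oxygen unit. It pictured a transition state that would have the new carbon-oxygen bond partly formed and O8-H8 mildly stretched. The forecaster concluded that the transition state would be central, because bond formation would stand partway and proton transfer would trail it.

Now to the calculation, starting with the cost of the step. Energies are given in electronic energy at B3LYP-D3(BJ)/def2-TZVP//B3LYP-D3(BJ)/def2-SVP in the gas phase, unless something else is named, and a barrier is counted from the complex of the two partners. The price of the step is a barrier of 9.7 kcal/mol in electronic energy above the complex of the two partners at B3LYP-D3(BJ)/def2-TZVP//B3LYP-D3(BJ)/def2-SVP in the gas phase. The blind forecast of 11.0 kcal/mol for the barrier in electronic energy above the complex of the two partners at B3LYP-D3(BJ)/def2-TZVP//B3LYP-D3(BJ)/def2-SVP in the gas phase came out 1.3 kcal/mol too high, which counts as a hit. The whole step comes to a reaction energy of -24.6 kcal/mol in electronic energy between the minima at the two ends of the path at B3LYP-D3(BJ)/def2-TZVP//B3LYP-D3(BJ)/def2-SVP in the gas phase. The path runs in one stage.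

Getting both partners into shape for the top costs energy, and that bill can be read partner by partner. The electronic distortion energy of partner B at B3LYP-D3(BJ)/def2-SVP in the gas phase, 7.7 kcal/mol, is smaller than that of partner A, 18.1 kcal/mol. Against that bill stands an electronic interaction energy of -33.7 kcal/mol between the two distorted partners at the transition state at B3LYP-D3(BJ)/def2-SVP in the gas phase. On the orbital side, the gap from the HOMO of partner A to the LUMO of partner B at B3LYP-D3(BJ)/def2-SVP, 7.3 eV, is larger than the gap from the HOMO of partner B to the LUMO of partner A at B3LYP-D3(BJ)/def2-SVP, 5.7 eV.

Next, the movement of charge. The bond orders are of Wiberg's kind, in the IAO basis and the charges are IAO charges, at B3LYP-D3(BJ)/def2-SVP. Partner B has given up 0.04 e of charge at the transition state, and partner A has taken up 0.04 e of charge at the transition state.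

Now the geometry, bond by bond. The new carbon-oxygen bond ends with C3-O8 measuring 1.42 Å at the product end of the path. On the way there comes C3-O8 measuring 2.02 Å at the transition state. The forecast of 1.95 Å for C3-O8 came out 0.07 Å too short, which counts as a hit.

The hydroxyl bond starts from O8-H8 measuring 0.99 Å at the reactant end of the path. Next comes O8-H8 measuring 1.10 Å at the transition state. The forecast of 1.10 Å for O8-H8 came out exactly right, which counts as a hit. On the receiving side, O9-H8 at the transition state, 1.41 Å, is longer than O8-H8, 1.10 Å, and the finished bond ends with O9-H8 measuring 0.98 Å at the product end of the path. Along the path O9-H8 and O8-H8 change together.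

The last question is how far each bond has come. The bond order of C3-O8 at the transition state, 0.32, and that of O9-H8, 0.31, are about the same, and the hydroxyl bond stands with an O8-H8 bond order of 0.58 at the transition state. Inside the old chain there is a C3-O4 bond order of 1.34. Bond by bond, C3-O8 stands at 34% of its change in bond order, O9-H8 stands at 26% of its change in bond order and O8-H8 stands at 24% of its change in bond order. At the transition state, O9-H8 and O8-H8 are about equally far along. On average the three forming and breaking bonds stand at 28% of their change in bond order at the transition state. The blind forecast that the transition state would be central does not hold: this is an early transition state.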